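How high is the barrier of the step `Fc1cc(F)cc([CH2:6][OH:5])c1.COC[C:9](C)=[O:2]>>Fc1cc(F)cc([CH:6]=[O:5])c1.COC[C@H:9](C)[OH:2]`, and from which starting point is it counted?

C6 bears O5, H6 and an aryl ring with two fluorines, and O5 carries H5. C9 is a carbonyl carbon, double-bonded to O2, with a methyl group and a methoxymethyl group beside it. The H6-C6 and O5-H5 bonds break, while the H6-C9 and H5-O2 bonds form; C6-O5 rises to a double bond and C9-O2 drops to a single bond. The step drawn here, read from left to right, is an uncatalysed transfer of two hydrogens from an alcohol to a carbonyl group.

The forecaster reasoned that the organic partners alone must carry both transfers. The forecaster judged such a cyclic double shift between neutral molecules to be costly. The substituents should modulate that cost and leave the picture unchanged. The aryl ring should help the carbon that loses H6, while the two fluorines should make the ring a poorer donor. The methoxymethyl group should make the ketone a slightly better acceptor and partly offset the fluorines. The forecaster reasoned that turning a primary alcohol into an aldehyde while reducing a ketone to a secondary alcohol would ordinarily be slightly uphill. Conjugation of the new aldehyde with the ring and the inductive effect on the ketone should both push toward the products. The forecaster concluded that the step would be close to thermoneutral and marginally uphill.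

The setting, unless another is named: electronic energy, ωB97M-V/def2-TZVP//B3LYP-D3(BJ)/def2-SVP, the gas phase, with a barrier measured from the separated molecules. The calculation finds a 25.5 kcal/mol barrier at ωB97M-V/def2-TZVP//B3LYP-D3(BJ)/def2-SVP in the gas phase, in electronic energy, above the separated molecules. The blind forecast of 38.0 kcal/mol for the barrier in electronic energy above the separated molecules at ωB97M-V/def2-TZVP//B3LYP-D3(BJ)/def2-SVP in the gas phase lies 12.5 kcal/mol over the calculated value.

The ladder of energies starts with a 22.9 kcal/mol barrier at ωB97M-V/def2-TZVP//B3LYP-D3(BJ)/def2-SVP in the gas phase, in electronic energy with zero-point energy, above the separated molecules. Next stands a 22.1 kcal/mol barrier at ωB97M-V/def2-TZVP//B3LYP-D3(BJ)/def2-SVP in the gas phase, in enthalpy, above the separated molecules. Then comes a 36.8 kcal/mol barrier at ωB97M-V/def2-TZVP//B3LYP-D3(BJ)/def2-SVP in the gas phase, in free energy (harmonic, 1 atm), above the separated molecules. The treatment of low modes after Grimme gives each vibration an entropy between that of a harmonic oscillator and that of a free rotor, closer to the rotor the softer the vibration, while zero-point energy and enthalpy stay harmonic. That treatment yields a 37.5 kcal/mol barrier at ωB97M-V/def2-TZVP//B3LYP-D3(BJ)/def2-SVP in the gas phase, in free energy (low modes after Grimme, 1 atm), above the separated molecules. Changing the standard state brings a 35.6 kcal/mol barrier at ωB97M-V/def2-TZVP//B3LYP-D3(BJ)/def2-SVP in the gas phase, in free energy (low modes after Grimme, 1 M), above the separated molecules. Its harmonic counterpart is a 34.9 kcal/mol barrier at ωB97M-V/def2-TZVP//B3LYP-D3(BJ)/def2-SVP in the gas phase, in free energy (harmonic, 1 M), above the separated molecules.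

The count can also start at the complex, and there the saddle point stands at a 36.3 kcal/mol barrier at ωB97M-V/def2-TZVP//B3LYP-D3(BJ)/def2-SVP in the gas phase, in electronic energy, above the complex of the two partners. From the same start, the free-energy count gives a 33.4 kcal/mol barrier at ωB97M-V/def2-TZVP//B3LYP-D3(BJ)/def2-SVP in the gas phase, in free energy (low modes after Grimme, 1 M), above the complex of the two partners. Counted from the complex of the two partners the barrier in electronic energy at B3LYP-D3(BJ)/def2-SVP in the gas phase is 14.8 kcal/mol higher than counted from the separated molecules. The depth of the complex is no sharp number here: in a double-zeta basis close partners borrow each other's basis functions, and that lowers both the complex and the transition state by a few kcal/mol against the separated molecules.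

The path ends with a 4.9 kcal/mol reaction energy at ωB97M-V/def2-TZVP//B3LYP-D3(BJ)/def2-SVP in the gas phase, in electronic energy, between the minima at the two ends of the path. The same two minima show a 5.2 kcal/mol reaction energy at B3LYP-D3(BJ)/def2-SVP in the gas phase, in electronic energy, between the minima at the two ends of the path. The step also has a -1.0 kcal/mol reaction energy at ωB97M-V/def2-TZVP//B3LYP-D3(BJ)/def2-SVP in the gas phase, in electronic energy, between the separate, relaxed molecules of the two sides. The blind forecast of 2.0 kcal/mol for the reaction energy in electronic energy between the separate, relaxed molecules of the two sides at ωB97M-V/def2-TZVP//B3LYP-D3(BJ)/def2-SVP in the gas phase lies 3.0 kcal/mol over the calculated value.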